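Before trusting any story about this rearrangement, I want to know what stands at the reactant end, where every bond is still as drawn. The reactant is `CCOc1cc[c:6]([O:10][CH2:8][CH:5]=[CH2:3])[cH:1][cH:9]1`. A benzene ring carries an ethoxy group on one side and an allyloxy group on the other. The ring carbon C6 holds O10, O10 holds the methylene carbon C8, C8 is joined to C5, and C5 is double-bonded to the terminal carbon C3. Next to C6 in the ring sits C1, which bears a hydrogen, and beyond C1 comes C9.

The product is `CCOC1=[CH:9][C@H:1]([CH2:3][CH:5]=[CH2:8])[C:6](=[O:10])C=C1`. Reading one drawing against the other gives the list of changes. C1-C3 forms. O10-C8 breaks. C6-O10 rises to a double bond, and so does C8-C5, while C5-C3 drops to a single bond. The allyl group has turned end for end, and C1 now carries both its hydrogen and the new carbon chain. At the transition state six of the labelled atoms form a ring, in the boat shape, and C1-C9 lies outside that ring.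

The drawings leave several things open. Do the forming bond and the breaking bond change together or one after the other? Where on the path does the transition state lie? How high is the barrier?

Each of these needs a yardstick, so the conventions come now. For the bonds, by bond order is meant the Wiberg bond order in the IAO basis, by charge the IAO charge. For the energies, the level is B3LYP-D3(BJ)/def2-SVP in the gas phase and the energies are given in electronic energy, unless something else is named; a barrier is counted from the minimum at the reactant end of the path.

What has to be known at the start of the stretch is where C3 stands relative to C1, and what state the ether bond is in. In the calculation, 4% into the stretch of the path in which the bonds change, the electronic energy at B3LYP-D3(BJ)/def2-SVP in the gas phase stands at 15.7 kcal/mol above the minimum at the reactant end of the path; C1-C3 is 2.71 Å long (bond order 0.03), O10-C8 is 1.55 Å long (0.85).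

The next thing to look for is the top of the path. By the computed profile, the transition state comes at 54% of the stretch of the path in which the bonds change. The climb to it comes out as a barrier in electronic energy above the minimum at the reactant end of the path at B3LYP-D3(BJ)/def2-SVP in the gas phase that comes to 36.0 kcal/mol. A sceptic asks for a second opinion on such a number, and on the same geometries the other method gives a barrier in electronic energy above the minimum at the reactant end of the path at ωB97M-V/def2-TZVP//B3LYP-D3(BJ)/def2-SVP in the gas phase that comes to 43.5 kcal/mol.

Beyond the top the same two bonds are worth a second reading, together with the energy that still remains. On the product side of the saddle point, 74% into the stretch of the path in which the bonds change, the electronic energy at B3LYP-D3(BJ)/def2-SVP in the gas phase stands at 32.8 kcal/mol above the minimum at the reactant end of the path; C1-C3 is 2.04 Å long (bond order 0.59), O10-C8 is 2.41 Å long (0.09).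

One question is left, that of sequence between the two bonds. As the bond orders are followed from one end to the other, along the path C1-C3 lags behind O10-C8.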